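Read the two drawings before asking anything of them: `C[C:2]1(C)[O:7][CH:3]=[C:1]1C(=O)C(F)(F)F` and `C[C:2]1(C)[O:7][CH:3]=[C:1]1Cl`. Each is a four-membered ring with one oxygen. O7 sits between C2 and C3, and C3 is double-bonded to C1. C2 carries two methyl groups, C3 carries a hydrogen, and C1 carries the group that varies, trifluoroacetyl in the one molecule and chloro in the other. The two steps are drawn as `C[C:2]1(C)[O:7][CH:3]=[C:1]1C(=O)C(F)(F)F>>C[C:2](C)=[C:1](C(=O)C(F)(F)F)[CH:3]=[O:7]` and `C[C:2]1(C)[O:7][CH:3]=[C:1]1Cl>>C[C:2](C)=[C:1](Cl)[CH:3]=[O:7]`. In both, O7-C2 breaks, C1-C2 rises to a double bond, O7-C3 rises to a double bond, and C3-C1 drops to a single bond. The varied group stands on C1, next to C2, the carbon at the breaking bond.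

What has to be known? How high is the barrier with each group on C1? How long is O7-C2 at each transition state? Where does each step end?

Every energy needs its terms stated: barriers are counted from the reactant at its lowest located minimum; unless something else is named they are given in electronic energy, in the gas phase, at ωB97M-V/def2-TZVP//B3LYP-D3(BJ)/def2-SVP. In the calculation, from the trifluoroacetyl member to the chloro member the barrier in electronic energy above the reactant at its lowest located minimum at ωB97M-V/def2-TZVP//B3LYP-D3(BJ)/def2-SVP in the gas phase goes up by 6.1 kcal/mol, from 22.4 kcal/mol to 28.5 kcal/mol.

A sceptic asks next what each saddle point looks like. The bond to inspect is O7-C2. How stretched is it? In the optimised structures, O7-C2 at the transition state of the trifluoroacetyl member, 2.14 Å, is longer than that bond at the transition state of the chloro member, 2.07 Å.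

A distance is one measure and bond order is another, and the bond orders are of Wiberg's kind, in the IAO basis, at B3LYP-D3(BJ)/def2-SVP. How far has O7-C2 come by that measure? The share of its change in bond order that O7-C2 has made at the transition state of the chloro member, 55%, is smaller than that at the transition state of the trifluoroacetyl member, 64%.

Where does each transition state then stand on the path? The transition state of the trifluoroacetyl member is late, and the transition state of the chloro member is central.

Where does each step end, once the ring has opened? The reaction energy in electronic energy between the reactant and the product, each at its lowest located minimum at ωB97M-V/def2-TZVP//B3LYP-D3(BJ)/def2-SVP in the gas phase for the trifluoroacetyl member, -10.4 kcal/mol, is higher than that for the chloro member, -21.9 kcal/mol.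

A sceptic also wants the two barriers from the geometry's own method, and there the barrier in electronic energy above the reactant at its lowest located minimum at B3LYP-D3(BJ)/def2-SVP in the gas phase for the chloro member, 24.6 kcal/mol, is higher than that for the trifluoroacetyl member, 18.9 kcal/mol.

Does the barrier go along with the O7-C2 distance at the transition state here?

In this pair the lower barrier in electronic energy above the reactant at its lowest located minimum at ωB97M-V/def2-TZVP//B3LYP-D3(BJ)/def2-SVP in the gas phase goes with the longer O7-C2 distance at the transition state.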